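Exam task: follow the step `C[C:3]([CH3:5])=[C:1](C)[CH-:8][N+:10]#[C:7]c1ccc(C#N)cc1>>C[C:3](=[CH2:5])/[C:1](C)=[CH:8]\[N:10]=[CH:7]\c1ccc(C#N)cc1` along its path, from the reactant end to the product end, and state how high the barrier stands and where the transition state lies.

At the reactant end, the structure is the one drawn on the left. H5 is one of the three hydrogens of a methyl group, whose carbon is C5. C5 is bonded to C3, which also carries a second methyl group and is double-bonded to C1. C1 carries a methyl group of its own and is bonded to C8. C8 bears one hydrogen and the formal negative charge. N10, next to it, bears the formal positive charge and is triple-bonded to C7, and C7 carries a benzene ring with a cyano group para to it. The drawn reactant has no hydrogen on C7; the drawn product has H5 there.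

The step drawn here, read from left to right, is a [1,6] shift of hydrogen from a methyl group, cis to the dipole on the far carbon of the vinyl group, to the nitrile carbon of a C-vinyl nitrile ylide, giving a 2-azatriene.

Reading the two sides against each other gives the changes. H5-C7 forms and H5-C5 breaks. C5-C3 rises to a double bond, C1-C8 rises to a double bond, and C3-C1 drops to a single bond. In the drawn product N10 is double-bonded to C7, and C5 is a methylene end. The atoms between C5 and C7 along the chain are C3, C1, C8 and N10, so H5 moves from one end of a six-atom chain to the other.

Two conventions come in at this point: the level is B3LYP-D3(BJ)/def2-SVP in the gas phase, the energies are given in electronic energy and a barrier is counted from the minimum at the reactant end of the path, unless something else is named, and the bond orders are of Wiberg's kind, in the IAO basis.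

The atom to watch from here on is H5, with C5 on one side and C7 on the other. The point at 4% of the stretch of the path in which the bonds change has an electronic energy at B3LYP-D3(BJ)/def2-SVP in the gas phase of 4.5 kcal/mol above the minimum at the reactant end of the path, with 2.06 Å for H5-C7 (bond order 0.06), 1.12 Å for H5-C5 (0.89).

How high is the barrier to carrying H5 from C5 to C7? The climb comes out as a barrier that comes to 8.9 kcal/mol above the minimum at the reactant end of the path, in electronic energy at B3LYP-D3(BJ)/def2-SVP in the gas phase. Beside it stands a barrier that comes to 12.9 kcal/mol above the minimum at the reactant end of the path, in electronic energy at ωB97M-V/def2-TZVP//B3LYP-D3(BJ)/def2-SVP in the gas phase.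

Where does the transition state lie? 55% of the stretch of the path in which the bonds change lies before the transition state. Early or late is judged here by the bond orders: on average the two forming and breaking bonds have come 39% of their way at the transition state (early under 40%, late over 60%), which makes it early; the place on the way, in per cent of the stretch, is a second measure. The path has a single stage.

What are the distances from H5 to C7 and to C5 at that saddle point? The point at 55% of the stretch of the path in which the bonds change has an electronic energy at B3LYP-D3(BJ)/def2-SVP in the gas phase of 8.9 kcal/mol above the minimum at the reactant end of the path, with 1.47 Å for H5-C7 (bond order 0.35), 1.27 Å for H5-C5 (0.57).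

The atoms to look at next are again H5, C7 and C5. The point at 76% of that stretch has an energy of -2.0 kcal/mol, with 1.13 Å for H5-C7 (bond order 0.78), 1.69 Å for H5-C5 (0.14). From the point at 76% of that stretch the energy has 20.2 kcal/mol yet to fall to the minimum at the product end of the path. The step as drawn carries a -22.2 kcal/mol reaction energy between the minima at the two ends of the path, in electronic energy at B3LYP-D3(BJ)/def2-SVP in the gas phase.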